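If the fluorine on this diene is swapped for chlorine, what happens to the barrier of its reaction with the bromine-bearing quinone?

Let us start from what is drawn. The fluoro member joins the diene `[CH2:3]=[CH:9][C:1](=[CH2:5])F` to the quinone `O=C1[CH:4]=[CH:6]C(=O)C(Br)=C1`, and the chloro member joins the diene `[CH2:3]=[CH:9][C:1](=[CH2:5])Cl` to that same quinone. Each diene is a row of four carbons, C5, C1, C9 and C3, with C1-C5 and C3-C9 drawn as double bonds. The halogen is the one group that differs, and it stands on C1, an inner carbon of the diene. On the quinone, C4 and C6 are the two carbons of the double bond that carries only hydrogens, and each of them is bonded to a carbonyl carbon. The bromine sits on the other double bond of that ring.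

Two bonds must form: C3-C6 forms at one end of the diene and C5-C4 forms at the other, so a new ring of six atoms closes, holding C1, C9, C3, C6, C4 and C5. In the product C9-C1 is the double bond, while C1-C5, C3-C9 and C4-C6 have dropped to single bonds. The halogen therefore sits on an atom that gains no new bond, right beside C5, a carbon that does. Both reactions are taken along the exo path.

The forecaster reasoned that fluorine on a double bond would withdraw strongly through the sigma framework and donate only a little through its lone pairs. It expected this to make the fluoro diene a slightly poorer partner for the quinone. The forecaster thought chlorine would withdraw less and be more polarizable. It reasoned that chlorine should also stabilise better the partial positive charge on the diene as electron density moved toward the quinone. The forecaster concluded that the chloro member would have the lower barrier. The forecaster guessed a size for that gap as well.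

Barriers are counted from the separated molecules; unless something else is named they are given in electronic energy, in the gas phase, at ωB97M-V/def2-TZVP//B3LYP-D3(BJ)/def2-SVP. The blind forecast that the chloro member would have the lower barrier holds: the barrier in electronic energy above the separated molecules at ωB97M-V/def2-TZVP//B3LYP-D3(BJ)/def2-SVP in the gas phase for the fluoro member, 17.0 kcal/mol, is higher than that for the chloro member, 15.9 kcal/mol. On the size of the gap, the blind forecast of 1.2 kcal/mol for the gap by which the chloro member would lie below the other, both barriers taken in electronic energy above the separated molecules at ωB97M-V/def2-TZVP//B3LYP-D3(BJ)/def2-SVP in the gas phase, came out 0.1 kcal/mol too large, which counts as a hit. Read from one member across to the other, the barrier in electronic energy above the separated molecules at ωB97M-V/def2-TZVP//B3LYP-D3(BJ)/def2-SVP in the gas phase of the fluoro member lies 1.1 kcal/mol above that of the chloro member.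

Now each transition state. The bond to ask about at once is C5-C4, whose carbon C5 is attached to the halogen-bearing C1, and then C3-C6 at the other end of the diene. Bond orders are Wiberg bond orders in the IAO basis, at B3LYP-D3(BJ)/def2-SVP. Both forming bonds come under one comparison: the two members are about the same in the mean share of their change in bond order that the two forming bonds have made, the share of its change in bond order that C3-C6 has made, the share of its change in bond order that C5-C4 has made and the synchronicity, all at the transition state. On the place of the saddle point along the path, the transition state is early in both members.

Then the products: the reaction energy in electronic energy between the separate, relaxed molecules of the two sides at ωB97M-V/def2-TZVP//B3LYP-D3(BJ)/def2-SVP in the gas phase for the chloro member, -45.9 kcal/mol, and that for the fluoro member, -45.1 kcal/mol, are about the same. One comparison remains for the two barriers: the barrier in electronic energy above the separated molecules at B3LYP-D3(BJ)/def2-SVP in the gas phase for the chloro member, 9.4 kcal/mol, is lower than that for the fluoro member, 10.6 kcal/mol.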